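`[Au+:3]<-1(<-[C:5]2N(C=CN2c2c(C)cccc2C)c2c(cccc2C)C)<-[C:1](#[C:2]1C)c1c(ncc(-c2ccc(/C=C3\Oc4c(C3=O)cccc4)cc2)c1)[NH2:4]`

The groups next to the metal come first: Au3 sits beside the ring carbon C5, flanked by two nitrogens, and beside the alkyne carbons C1 and C2, in `[Au+:3]<-1(<-[C:5]2N(C=CN2c2c(C)cccc2C)c2c(cccc2C)C)<-[C:1](#[C:2]1C)c1c(ncc(-c2ccc(/C=C3\Oc4c(C3=O)cccc4)cc2)c1)[NH2:4]>>[Au:3]([C:1]1c2c([NH2+:4][C:2]=1C)ncc(-c1ccc(/C=C3/C(=O)c4c(O3)cccc4)cc1)c2)<-[C:5]1N(c2c(C)cccc2C)C=CN1c1c(cccc1C)C`. At the start Au3 bears a dixylyl imidazolylidene carbene. C2 carries a methyl group and C1 a pyridine ring, whose neighbouring carbon bears the amino nitrogen N4; the same pyridine ring also carries a phenyl ring linked to a benzofuranone unit. The step is the attack of an ortho heteroatom on an aryl alkyne bound to gold. The complex is a singly charged cation, computed without a counterion. The origin of the energies and coordinates is OrbMol v2, a neural network potential. By the drawing, C2-N4 forms while Au3-C2 breaks. This is one step of the cycle, from a complex treated as already formed. The new ring is five-membered, built from C1, C2, N4 and two pyridine carbons, and in the end form N4 carries two hydrogens and its bonds to C2 and the pyridine ring, while Au3 stays on C1 and C5. How far apart do C2 and N4 stand at the saddle point, and how much has Au3 let go of C2 by then? Does Au3 settle on C1 alone, what becomes of the alkyne C1-C2, and does the axis through C5, Au3 and C1 hold? The shape comes first, read at the three points of the path. C2-N4 runs from 2.29 Å in the transition structure to 1.52 Å at the end. At the start Au3-C2 is 2.23 Å, at the saddle point 2.76 Å, at the end 3.09 Å. At the transition state Au3-C1 comes to 2.08 Å; it is 2.26 Å at the start and 2.04 Å at the end. At the transition state the angle Au3-C1-C2 comes to 109°; it is 73° at the start and 131° at the end. At the start C1-C2 is 1.23 Å, at the saddle point 1.26 Å, at the end 1.34 Å. The angle C5-Au3-C1 is 172° at the transition state and 173° at the end. What does the passage cost, and where does the end lie against the start? OrbMol v2 was fitted to ωB97M-V/def2-TZVPD; a small network trained at this level on like steps corrected its electronic energies. The electronic energies hold no zero-point energy. Barriers are counted from the starting form, as gas-phase electronic energy, if nothing else is said. The step passes through a saddle point 17.3 kcal/mol above the start in electronic energy. The path was followed from a single initial conformer. The end lies 4.8 kcal/mol below the start in electronic energy. The profile also holds a barrier of 22.1 kcal/mol in electronic energy for the way back. The thermal terms were taken from the uncorrected potential. The step carries 18.3 kcal/mol as the free energy of activation at 298 K and one atmosphere (Grimme's treatment of low modes). The free energy of the step at 298 K comes to -0.1 kcal/mol.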